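Study note on one step, read left to right: `COc1cccc[c:3]1[O:9]/[C:1](C)=[N:6]/C>>COc1cccc[c:3]1[N:6](C)[C:1](C)=[O:9]`. As drawn, from left to right, this step is a Chapman rearrangement.

C3-N6 has to form and C3-O9 has to break. The molecule on the left is an aryl imidate. Its benzene ring carries two oxygens on neighbouring carbons: the methoxy group on one, O9 on the other, and that second carbon is C3. The other ring neighbour of C3 is a carbon with a hydrogen. O9 has two partners here, C3 and C1. C1 carries a methyl group and is double-bonded to N6, and N6 carries a methyl group of its own and has no bond to the ring. The molecule on the right is an amide. Its N6 has three carbon partners: C3 of the ring, C1 and the methyl group, and no hydrogen. C1 is now the carbonyl carbon, with its methyl group, N6 and O9 around it, and O9 has C1 as its one partner. C1-N6 drops to a single bond, and O9-C1 rises to a double bond.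

Each reaction energy is taken between the reactant and the product, each at its lowest located minimum; all energies are electronic energies in the gas phase; one set of geometries, optimised at B3LYP-D3(BJ)/def2-SVP, serves both levels. This step's reaction energy is -20.6 kcal/mol at B3LYP/def2-SVP and -23.0 kcal/mol at B3LYP-D3(BJ)/def2-SVP, a shift of -2.4 kcal/mol. For this class (151 counted steps), the shift has a median of -2.4 kcal/mol, eight of ten from -3.4 kcal/mol to -1.7 kcal/mol; among those counted, this step lies inside that span. On a further step of the class, the class's rule gives that step's reaction energy at B3LYP-D3(BJ)/def2-SVP as the one at B3LYP/def2-SVP less 2.4 kcal/mol, usually to within 1.0 kcal/mol, that span's farthest reach from its median; what the margin covers is the shift's spread among the counted steps, not the error of either level. Worked on this step, -20.6 kcal/mol less 2.4 kcal/mol makes -23.0 kcal/mol: the value at B3LYP-D3(BJ)/def2-SVP, to the tenth.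

How often such an estimate holds was counted on some computed cases of the class; for further cases it may hold less often.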